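Read from the drawn structures, the step `C/[N:4]=[C:6](C)/[CH:7]=[CH:3]\C>>C[N:4]1[C@@H:3](C)[CH:7]=[C:6]1C` has a methyl group on N4, a methyl group on C6, a methyl group and a hydrogen on C3, and a hydrogen on C7. A class means here the same pattern of bonds that form, break or change their order, between the same elements; its members are steps of two public data sets, computed anew. The reactant is an open-chain, uncharged imine: N4 is double-bonded to C6, C6 is single-bonded to C7, and C7 is double-bonded to C3. The four reacting atoms therefore lie in one unbranched chain of alternating double and single bonds, with N4 and C3 at its two ends. Across the double bond between C7 and C3, the methyl group of C3 is drawn cis to C6; across the double bond between N4 and C6, the methyl group of N4 is drawn trans to C7. The step joins the two ends of the chain. The C3-N4 bond forms, and it is the one new bond between atoms that were unconnected in the reactant. In the same step the C7-C3 bond drops to a single bond, the C6-C7 bond rises to a double bond, and the C6-N4 bond drops to a single bond. No bond breaks and every atom of the reactant stays in the product, so the step is an isomerisation of one molecule. At the saddle point the reacting atoms form a ring of four atoms. The product contains a four-membered ring with one nitrogen; N4 now bears three single bonds, to its methyl group, C3 and C6, and C3 is now a stereocentre, drawn with one configuration. Electronic energies in the gas phase, barriers from the minimum at the reactant end of the path; both levels on geometries from B3LYP-D3(BJ)/def2-SVP. Between M06-2X/def2-TZVP and ωB97M-V/def2-TZVP this step's barrier moves by -1.5 kcal/mol: from 47.7 kcal/mol to 46.2 kcal/mol. The class's own record, 261 steps computed alike: a median move of -1.6 kcal/mol, eight of ten from -2.2 kcal/mol to -1.2 kcal/mol: this step lies inside that span. A next step of this class computed alike: its barrier at M06-2X/def2-TZVP plus the class's median, give or take 0.6 kcal/mol, is what to expect at ωB97M-V/def2-TZVP: it held in eight of ten or more of these steps. For this step too the sum came within the allowance: 46.1 kcal/mol, 0.1 kcal/mol from its barrier at ωB97M-V/def2-TZVP; taken as it is, the barrier at M06-2X/def2-TZVP misses that at ωB97M-V/def2-TZVP by 1.5 kcal/mol; this step is one of the 261 steps counted.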